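`CC(=O)[C@H:2]1[CH2:5][C:6](C(F)(F)F)=[N:4]1`

The bonds to break and remake lie round one ring: look at C5-C2, N4-C2, C5-C6 and C6-N4 in `CC(=O)[C@H:2]1[CH2:5][C:6](C(F)(F)F)=[N:4]1>>CC(=O)/[CH:2]=[N:4]\[C:6](C(F)(F)F)=[CH2:5]`. The starting material is a four-membered ring of three carbons and one nitrogen. N4 is double-bonded to C6 and single-bonded to C2, and C5, a methylene carbon, links C2 to C6. C2 is a stereocentre carrying one hydrogen and an acetyl group, joined through the acetyl carbonyl carbon. C6 carries a trifluoromethyl group. On the way to the product, C5-C2 breaks and the ring opens. N4-C2 rises to a double bond, and the drawing puts the acetyl group and C6 on the same side of it. C6-N4 drops to a single bond. C5-C6 rises to a double bond, which leaves C5 a methylene end and C6 bonded to C5, N4 and the trifluoromethyl group. The product is an open-chain isomer of the starting material, with N4 as the one atom between C2 and C6. The transition state is s-trans: the oxygen of the carbonyl group on C2 lies on the side of its bond to C2 away from the forming N4-C2 double bond. We have computed 40 reactions of this reaction's class ourselves and counted them into a card (the numbers of one class's reactions, counted together); as drawn, each of them is a four-electron ring opening of a 1-azetine; they all start from a 1-azetine with a trifluoromethyl group at position 2 and a group at position 4; where a reaction has more than one path, the card counts the one that forms the new carbon-nitrogen double bond in the (Z) form. Energies are electronic energies at ωB97M-V/def2-TZVP//B3LYP-D3(BJ)/def2-SVP in the gas phase; a barrier counts from the minimum at the reactant end of the path. The card's median barrier is 39.2 kcal/mol, and eight of ten of its barriers lie between 36.0 kcal/mol and 41.2 kcal/mol. For a member left out, the estimate by the others' median lies 1.6 kcal/mol from its calculated barrier on the mean; it comes within two kcal/mol for 72% of the members. Estimated from the other members alone, this reaction's barrier is 39.2 kcal/mol. Computed, this reaction's barrier comes to 35.0 kcal/mol. Of the card's barriers eight in ten fill a range, and this one lies under its lower end. At 4.2 kcal/mol too high, the estimate's miss is larger than the card's mean error of 1.6 kcal/mol. At the saddle point, C5-C2 measures 2.13 Å to 2.16 Å in eight of ten of the card's reactions, 2.15 Å by the card's estimate and 2.13 Å in the calculation.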